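`C[Si](C)(C)[N:7]=[N+:2]=[N-:6].C/[CH:8]=[CH:5]/C=O`

Let us start with what the board shows. N7 of the azide carries the group we vary, N2 sits in the middle of the azide, and N6 stands at its free end. The partner in both reactions is `C/[CH:8]=[CH:5]/C=O`, where C8 carries a methyl group and C5 carries the aldehyde group. N7-C8 forms and N6-C5 forms, C8-C5 drops to a single bond, N7-N2 drops to a single bond, and a ring of five atoms closes. The one change is the group on N7: trimethylsilyl in `C[Si](C)(C)[N:7]=[N+:2]=[N-:6]`, tert-butyl in `CC(C)(C)N=[N+]=[N-]`. That group sits directly on an atom that gains a bond.

What would a chemist with only these structures make of the change? The forecaster reasoned that the tert-butyl group would stand close to the forming bond and to the methyl group on C8. The forecaster expected the trimethylsilyl group to sit out on a longer bond from nitrogen, and it reasoned that its methyl groups would be felt less at the reacting center. The forecaster argued that silicon would push electron density onto N7, and it expected this to raise the filled azide orbital that would interact with the enal. The trimethylsilyl member should then have the lower barrier, and the forecaster guessed a gap between the two members.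

What follows is electronic energy at ωB97M-V/def2-TZVP on geometries from B3LYP-D3(BJ)/def2-SVP in the gas phase wherever nothing else is named, with each barrier counted from the separated molecules. On the order of the two members, the blind forecast that the trimethylsilyl member would have the lower barrier does not hold: the barrier in electronic energy above the separated molecules at ωB97M-V/def2-TZVP//B3LYP-D3(BJ)/def2-SVP in the gas phase for the trimethylsilyl member, 18.8 kcal/mol, is higher than that for the tert-butyl member, 15.9 kcal/mol. The blind forecast of 1.5 kcal/mol for the gap by which the trimethylsilyl member would lie below the other, both barriers taken in electronic energy above the separated molecules at ωB97M-V/def2-TZVP//B3LYP-D3(BJ)/def2-SVP in the gas phase, came out 4.4 kcal/mol too large. In the calculation, the barrier in electronic energy above the separated molecules at ωB97M-V/def2-TZVP//B3LYP-D3(BJ)/def2-SVP in the gas phase of the tert-butyl member lies 2.9 kcal/mol below that of the trimethylsilyl member.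

Let us now walk over to the two transition states. The charges are IAO charges and the bond orders are of Wiberg's kind, in the IAO basis, at B3LYP-D3(BJ)/def2-SVP. The group sits on N7, and the bond to ask about next is N7-C8. N7-C8 at the transition state of the trimethylsilyl member, 1.96 Å, is shorter than that bond at the transition state of the tert-butyl member, 2.01 Å. Then we take the other new bond and the remaining carbon and nitrogen centers: the two members are about the same in the N6-C5 distance, the charge on N6, the charge on C8 and the charge on C5, all at the transition state.

Turning to the atom that carries the group, the charge on N7 at the transition state of the tert-butyl member, -0.19 e, is more positive than that at the transition state of the trimethylsilyl member, -0.41 e.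

Now we hold the two new bonds against each other inside each member. For the silicon compound, N6-C5 at the transition state of the trimethylsilyl member, 2.24 Å, is longer than N7-C8, 1.96 Å. For its carbon counterpart, N7-C8 at the transition state of the tert-butyl member, 2.01 Å, is shorter than N6-C5, 2.24 Å. Placing each saddle point on its own path, the transition state of the trimethylsilyl member is central, and the transition state of the tert-butyl member is early.

At the end of the step stands the closed ring, and the reaction energy in electronic energy between the separate, relaxed molecules of the two sides at ωB97M-V/def2-TZVP//B3LYP-D3(BJ)/def2-SVP in the gas phase for the trimethylsilyl member, -20.6 kcal/mol, is higher than that for the tert-butyl member, -24.8 kcal/mol. For comparison on the board, the barrier in electronic energy above the separated molecules at B3LYP-D3(BJ)/def2-SVP in the gas phase for the trimethylsilyl member, 12.7 kcal/mol, is higher than that for the tert-butyl member, 10.0 kcal/mol.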